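The reactant `[H]/N=[C:9](/[NH2:8])C[NH:4][CH:3]=O` carries two nitrogen-bearing ends joined by one methylene group. On one side of that methylene sits N4, which holds a hydrogen and the formyl carbon C3 with its carbonyl oxygen. On the other side sits C9, which carries an imine nitrogen by a double bond and the amino group N8. With its labels the molecule reads `[H]/N=[C:9](\C[NH:4][CH:3]=O)[NH2:8]`.

What has to happen can be read from the products `[H]/N=[C:9]1\C[NH:4]1` and `O=[CH:3][NH2:8]`. N4-C9 forms, which closes a three-membered ring of N4, the methylene carbon and C9. N8-C3 forms, which gives the formyl carbon a new nitrogen. C9-N8 breaks and N4-C3 breaks. The four reacting atoms N4, C3, N8 and C9 make up a ring of four atoms at the transition state.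

What would one expect from these structures alone? The forecaster reasoned that both breaking bonds are stabilised by delocalisation and that both would have to be given up. It reasoned that the small ring with its exocyclic double bond would be costly and that no helper molecule would ease the exchange. From this the forecaster concluded that the barrier would lie above that of ordinary acyl substitutions, and it expected a late transition state that would look like the ring product.

On the sequence, the forecaster thought that the lone pair of N8 would attack C3 as the easiest motion, and that this would weaken N4-C3 ahead of any change at C9. It reasoned that the freed N4 would then swing onto C9. The forecaster argued that C9-N8 would give way only at the end, because an earlier break would leave C9 without compensation. The forecaster expected that the path would cross one saddle point and would run in two stages. It expected that amide cleavage would come first and that ring closure with amidine cleavage would come second.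

Two conventions come ahead of the numbers. For the energies, unless something else is named, an energy here is an electronic energy at B3LYP-D3(BJ)/def2-SVP in the gas phase, and a barrier is counted from the minimum at the reactant end of the path. For the bonds, by bond order is meant the Wiberg bond order in the IAO basis, by charge the IAO charge.

How do the two bonds at C3 stand against the two bonds at C9 on the way up? In the calculation, at 25% of the stretch of the path in which the bonds change the electronic energy at B3LYP-D3(BJ)/def2-SVP in the gas phase is 48.4 kcal/mol above the minimum at the reactant end of the path, with N4-C9 at 2.25 Å (bond order 0.07), N8-C3 at 1.84 Å (0.40), C9-N8 at 1.44 Å (0.98), N4-C3 at 1.60 Å (0.88).

Which of the bonds at C3 moves ahead of the other? Along the path N4-C3 and N8-C3 change together. The next thing to look at is the pair of bonds at C9, and with them the top of the path.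

Where is that top? The transition state lies at 61% of the stretch of the path in which the bonds change. The four-atom ring can be inspected there: at 61% of the stretch of the path in which the bonds change the electronic energy at B3LYP-D3(BJ)/def2-SVP in the gas phase is 96.3 kcal/mol above the minimum at the reactant end of the path, with N4-C9 at 1.65 Å (bond order 0.64), N8-C3 at 1.51 Å (0.85), C9-N8 at 1.60 Å (0.72), N4-C3 at 2.17 Å (0.24).

How do the breaking bonds compare at this point? At the transition state, C9-N8 is less advanced than N4-C3. Concerning the position of the saddle point, the blind forecast that the transition state would be late does not hold: judged by how far the bond changes have come, the transition state is central.

In what order do the two breaking bonds go? The forecast that N4-C3 would change before C9-N8 along the path holds: along the path C9-N8 lags behind N4-C3.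

Is there a division of the path into parts? As to its shape, the forecast that the path would run in two stages does not hold: along the path the bonds change in one stage.

How high is the climb? The path's own level yields a barrier of 96.3 kcal/mol in electronic energy above the minimum at the reactant end of the path at B3LYP-D3(BJ)/def2-SVP in the gas phase. A single-point energy on the same geometries leads to a barrier of 94.3 kcal/mol in electronic energy above the minimum at the reactant end of the path at ωB97M-V/def2-TZVP//B3LYP-D3(BJ)/def2-SVP in the gas phase. For the height, the blind forecast of 55.0 kcal/mol for the barrier in electronic energy above the minimum at the reactant end of the path at B3LYP-D3(BJ)/def2-SVP in the gas phase was 41.3 kcal/mol too low.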